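Two new bonds have to appear in this step: which of them moves first? Here is the reaction you have in front of you: `CC(=O)[C:2]#[N+:1][S-:5].C/[CH:8]=[N:3]/c1ccccc1>>CC(=O)[C:2]1=[N:1][S:5][C@H:8](C)[N:3]1c1ccccc1`. The step drawn here, read from left to right, is a 1,3-dipolar cycloaddition of a nitrile sulfide to an imine. Partner A is `CC(=O)[C:2]#[N+:1][S-:5]`, which bears N1, C2 and S5, and partner B is `C/[CH:8]=[N:3]/c1ccccc1`, which bears N3 and C8.

Read the drawing with me before you touch any energy. C2 carries an acetyl group, N3 carries a phenyl group, and C8 carries a methyl group and a hydrogen. In partner A, N1 bears a formal positive charge and S5 a formal negative one. What must change? C2-N3 forms and S5-C8 forms. C2-N1 is drawn triple on the left and double on the right, and N3-C8 drops to a single bond. The product is a five-membered ring. So you have some open questions. Do the new bonds grow in one unbroken stretch of path, or does the path stop somewhere on the way? Where does the transition state lie between the two ends? Leave these open for now, and go to the saddle point.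

How long are the forming bonds there? The optimised structure has lengths of 2.01 Å for C2-N3 and 2.86 Å for S5-C8 at the transition state. Now you need a measure of progress, and for that bond orders are Wiberg bond orders in the IAO basis, at B3LYP-D3(BJ)/def2-SVP. How far has each new bond come? C2-N3 has covered 32% of the way to its product bond order at the transition state, and S5-C8 has covered 19% of the way to its product bond order. What of C2-N1 and N3-C8 at that point? The saddle point has C2-N1 with a bond order of 2.11 and N3-C8 with a bond order of 1.67. And its place on the path? On average the two forming bonds stand at 26% of their change in bond order, and the transition state is early.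

So which bond moves first? Along the path C2-N3 changes before S5-C8, and the path has a single stage.

Which pair of frontier orbitals lies closer in energy? The gap from the HOMO of partner B to the LUMO of partner A at B3LYP-D3(BJ)/def2-SVP, 3.5 eV, is smaller than the gap from the HOMO of partner A to the LUMO of partner B at B3LYP-D3(BJ)/def2-SVP, 5.6 eV.

Now you can ask what the step costs. Here the level is ωB97M-V/def2-TZVP//B3LYP-D3(BJ)/def2-SVP in the gas phase, energies are told in enthalpy and a barrier is measured from the separated molecules, save where something else is named. For the climb, the calculation gives a barrier that comes to 1.3 kcal/mol in enthalpy above the separated molecules at ωB97M-V/def2-TZVP//B3LYP-D3(BJ)/def2-SVP in the gas phase. The same transition state carries a barrier that comes to 10.6 kcal/mol in enthalpy above the complex of the two partners at ωB97M-V/def2-TZVP//B3LYP-D3(BJ)/def2-SVP in the gas phase. What does it cost to bend each partner into shape? The electronic distortion energy of partner A at B3LYP-D3(BJ)/def2-SVP in the gas phase, 15.3 kcal/mol, is larger than that of partner B, 3.1 kcal/mol. Against that stands an electronic interaction energy of -22.0 kcal/mol between the two distorted partners at the transition state at B3LYP-D3(BJ)/def2-SVP in the gas phase. And where does the step end? It ends with a -46.5 kcal/mol reaction energy in enthalpy between the separate, relaxed molecules of the two sides at ωB97M-V/def2-TZVP//B3LYP-D3(BJ)/def2-SVP in the gas phase.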